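What can be trusted before any calculation? Only what the drawings show. The diene `CS(=O)(=O)/[CH:6]=[CH:5]/[CH:4]=[CH2:1]` bears the methylsulfonyl group on C6, and its other end, C1, is a bare methylene end. The aldehyde `c1coc(C[CH:8]=[O:7])c1` has O7 on C8, and C8 also carries a methylene link to a furan ring.

Which ends can meet? The endo meta path, `CS(=O)(=O)/[CH:6]=[CH:5]/[CH:4]=[CH2:1].c1coc(C[CH:8]=[O:7])c1>>CS(=O)(=O)[C@H:6]1[CH:5]=[CH:4][CH2:1][C@@H:8](Cc2ccco2)[O:7]1`, forms C1-C8 and C6-O7, as does the exo meta path. The endo ortho path, `CS(=O)(=O)/[CH:6]=[CH:5]/[CH:4]=[CH2:1].c1coc(C[CH:8]=[O:7])c1>>CS(=O)(=O)[C@H:6]1[CH:5]=[CH:4][CH2:1][O:7][C@H:8]1Cc1ccco1`, forms C6-C8 and C1-O7, as does the exo ortho path. In each pairing C4-C5 rises to a double bond, and C1-C4, C5-C6 and C8-O7 drop to single bonds. The names endo and exo give two paths to each pairing, four in all. In all four the reacting atoms form a ring of six atoms at the transition state.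

What could be guessed from this alone? The forecaster mistook C1, which the sulfonyl group makes the electrophilic end, for the most nucleophilic carbon of the diene and reasoned that it would bond to the electrophilic C8. It reasoned that negative charge building up in the diene would be delocalized onto C6, where the sulfonyl group would stabilize it, but this too was a mistake, since a diene that attacks as the nucleophile builds up positive charge. From its mistaken view of C1, the forecaster thought that the ortho pairing would be electronically mismatched, with C8 bonding at the substituted C6 and the weakly nucleophilic oxygen going to C1. Both ortho paths should therefore lie above both meta paths. The forecaster thought that the furan ring and the diene would pack closely in the endo arrangement of the meta pairing, and that this would put endo meta below exo meta. Within the ortho pairing the forecaster judged that exo would lie below endo because the endo arrangement would press the furylmethyl group against the sulfonyl group.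

The level is ωB97M-V/def2-TZVP//B3LYP-D3(BJ)/def2-SVP in the gas phase, the energies are given in electronic energy and a barrier is counted from the separated molecules, unless something else is named. On the row of four barriers, the blind forecast that the barriers would rise in the order the endo meta path, the exo meta path, the exo ortho path and the endo ortho path does not hold: in rising order of the barrier in electronic energy above the separated molecules at ωB97M-V/def2-TZVP//B3LYP-D3(BJ)/def2-SVP in the gas phase: the exo ortho path, 20.9 kcal/mol, and the endo ortho path, 21.4 kcal/mol, about the same; the endo meta path, 22.7 kcal/mol; the exo meta path, 23.8 kcal/mol.

Can the two ortho paths be told apart? The barrier in electronic energy above the separated molecules at ωB97M-V/def2-TZVP//B3LYP-D3(BJ)/def2-SVP in the gas phase of the exo ortho path and that of the endo ortho path lie 0.5 kcal/mol apart, which counts as about the same, and the exo ortho path and the endo ortho path lie too close to name a winner. And the meta paths, measured against the exo ortho path? The barrier in electronic energy above the separated molecules at ωB97M-V/def2-TZVP//B3LYP-D3(BJ)/def2-SVP in the gas phase of the endo meta path lies 1.8 kcal/mol above that of the exo ortho path. For the exo meta path, the barrier in electronic energy above the separated molecules at ωB97M-V/def2-TZVP//B3LYP-D3(BJ)/def2-SVP in the gas phase of the exo ortho path lies 2.9 kcal/mol below that of the exo meta path.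

Do the products say anything on these gaps, or only on where each path ends? The calculation has a reaction energy on the endo meta path of -29.6 kcal/mol in electronic energy between the separate, relaxed molecules of the two sides at ωB97M-V/def2-TZVP//B3LYP-D3(BJ)/def2-SVP in the gas phase. Next comes a reaction energy on the exo meta path of -33.3 kcal/mol in electronic energy between the separate, relaxed molecules of the two sides at ωB97M-V/def2-TZVP//B3LYP-D3(BJ)/def2-SVP in the gas phase. Then there is a reaction energy on the endo ortho path of -30.5 kcal/mol in electronic energy between the separate, relaxed molecules of the two sides at ωB97M-V/def2-TZVP//B3LYP-D3(BJ)/def2-SVP in the gas phase. Beside these stands a reaction energy on the exo ortho path of -30.9 kcal/mol in electronic energy between the separate, relaxed molecules of the two sides at ωB97M-V/def2-TZVP//B3LYP-D3(BJ)/def2-SVP in the gas phase.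

A sceptic still has to ask how far the bonds have come at each saddle point. By bond order is meant the Wiberg bond order in the IAO basis, by charge the IAO charge, at B3LYP-D3(BJ)/def2-SVP. The transition state is central in all four paths. For the meta pairing, on average the two forming bonds stand at 42% of their change in bond order at the transition state of the endo meta path, and on average the two forming bonds stand at 43% of their change in bond order at the transition state of the exo meta path. For the ortho pairing, on average the two forming bonds stand at 44% of their change in bond order at the transition state of the endo ortho path, and on average the two forming bonds stand at 43% of their change in bond order at the transition state of the exo ortho path.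

An average can hide a difference between two bonds, and that needs its own number. In rising order of the synchronicity at the transition state: the endo meta path, 0.74; the exo meta path, 0.83; the endo ortho path, 0.95, and the exo ortho path, 0.97, about the same. What of the two bonds one by one? C1-C8 is further along than C6-O7 at the transition state of the endo meta path. On the exo ortho path, C1-O7 and C6-C8 are about equally far along at the transition state of the exo ortho path.

One atom takes part in every path: the carbonyl oxygen O7. The meta paths show a charge of -0.47 e on O7 at the transition state of the endo meta path and a charge of -0.45 e on O7 at the transition state of the exo meta path. The ortho paths show a charge of -0.43 e on O7 at the transition state of the endo ortho path and a charge of -0.40 e on O7 at the transition state of the exo ortho path.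

Does the charge on O7 at the transition state go along with the barrier?

Among the four paths, in every pair that differs in both, the lower barrier in electronic energy above the separated molecules at ωB97M-V/def2-TZVP//B3LYP-D3(BJ)/def2-SVP in the gas phase goes with the less negative charge on O7 at the transition state; in two further pairs the barrier differs though that charge does not.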